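What can be read off the drawings before any number is asked for? The first partner, `C[C:5](=[CH2:7])[CH:8]=[O:1]`, is a chain of four reacting atoms: the aldehyde oxygen O1, the aldehyde carbon C8, then C5, then the terminal methylene carbon C7. C5 bears a methyl group; C8 bears one hydrogen. The second partner, `C1C[CH:9]=[CH:2]1`, is a four-membered carbon ring whose double bond joins C9 and C2, each of them flanked by a saturated ring carbon.

Which bonds have to change? C7-C2 forms and O1-C9 forms. C7-C5, C8-O1 and C2-C9 each drop to a single bond, and C5-C8 rises to a double bond. At the transition state the reacting atoms form a ring of six atoms. The result is a ring of six atoms holding the oxygen, joined along C9 and C2 to the ring of four carbons.

Where is the fork? The list of changing bonds is identical on both sides. The two ways go by the names endo and exo, after the shape of their transition states. The endo way ends in `C[C:5]1=[CH:8][O:1][C@H:9]2CC[C@H:2]2[CH2:7]1`, the exo way in `C[C:5]1=[CH:8][O:1][C@@H:9]2CC[C@@H:2]2[CH2:7]1`, but the drawings are mirror images and the hand shown is arbitrary: each way gives both enantiomers.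

What would one say from the drawings alone? The forecaster reasoned that any special stabilisation of the endo arrangement should be weak, and it reasoned that the four-membered ring offers only saturated carbons next to its double bond. The forecaster thought that what remained was a question of room. It pictured the saturated ring carbons of the endo arrangement pressed toward the oxygen and the methyl group on C5, whereas the exo arrangement was expected to leave them free. The forecaster expected that the exo path would have the lower barrier.

Before an energy can be weighed, its convention has to be known: the level is ωB97M-V/def2-TZVP//B3LYP-D3(BJ)/def2-SVP in the gas phase and the energies are given in electronic energy, unless something else is named; a barrier is counted from the separated molecules. On the two barriers, the blind forecast that the exo path would have the lower barrier does not hold: the barrier in electronic energy above the separated molecules at ωB97M-V/def2-TZVP//B3LYP-D3(BJ)/def2-SVP in the gas phase on the exo path, 24.2 kcal/mol, and that on the endo path, 23.5 kcal/mol, are about the same.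

How wide is the gap between them? In the calculation, the barrier in electronic energy above the separated molecules at ωB97M-V/def2-TZVP//B3LYP-D3(BJ)/def2-SVP in the gas phase of the endo path and that of the exo path lie 0.7 kcal/mol apart, which counts as about the same. Does the gap look different when the energies are taken at the level of the geometries? There, the barrier in electronic energy above the separated molecules at B3LYP-D3(BJ)/def2-SVP in the gas phase on the exo path, 17.3 kcal/mol, and that on the endo path, 16.9 kcal/mol, are about the same.

What does each way deliver at its end? For the products, the reaction energy in electronic energy between the separate, relaxed molecules of the two sides at ωB97M-V/def2-TZVP//B3LYP-D3(BJ)/def2-SVP in the gas phase on the exo path, -33.9 kcal/mol, and that on the endo path, -33.9 kcal/mol, are about the same.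

Next comes the question of what the two saddle points look like, and for that one has to know what measures the progress of a bond: the bond orders are of Wiberg's kind, in the IAO basis, at B3LYP-D3(BJ)/def2-SVP. Where along the way do they stand? By that measure, the transition state is early in both paths.

Do the two new bonds advance evenly? For the endo shape, C7-C2 is further along than O1-C9 at the endo transition state. The exo shape has to be asked separately, and the optimised structure answers in kind: at the exo transition state, C7-C2 is further along than O1-C9.

Is there anything in the geometry that sets one saddle point apart? Set side by side, the two paths are about the same in the C7-C2 distance, the O1-C9 distance, the mean share of their change in bond order that the two forming bonds have made and the synchronicity, all at the transition state.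

What remains is the ruling on the fork itself: the endo path and the exo path lie too close to name a winner.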